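The sulfide `C[S:7]Cc1ccc(F)cc1` has S7 between a methyl group and a benzyl group, and the benzyl ring carries fluorine para to the methylene link. In `C=C[CH2:4][Br:9]` the methylene carbon C4 bears Br9 and a vinyl group. The reaction as drawn is `C[S:7]Cc1ccc(F)cc1.C=C[CH2:4][Br:9]>>C=C[CH2:4][S@@+:7](C)Cc1ccc(F)cc1.[Br-:9]`. The step drawn here, read from left to right, is a bimolecular alkylation of a sulfide by an alkyl halide to a sulfonium salt. S7-C4 forms and C4-Br9 breaks.

From the structures one would expect a lone pair on S7 to attack C4 from the side opposite Br9. The forecaster reasoned that the double bond next to C4 would lower the transition state relative to a simple primary alkyl bromide. It reasoned that the fluorine should do little at that distance, and that the sulfur should be only slightly less nucleophilic than in a dialkyl sulfide. Bromide was thought to be a good leaving group. The forecaster inferred a barrier from these features. The forecaster argued that the forming bond to a soft sulfur and the charge-separated ion pair should place the transition state late. The forecaster expected the breaking of C4-Br9 to run ahead of the formation of S7-C4. A single stage through one transition state would be the whole process.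

The level is B3LYP-D3(BJ)/ma-def2-SVP (with p functions on hydrogen) in a conductor-like polarizable continuum model of acetonitrile and the energies are given in electronic energy, unless something else is named; a barrier is counted from the complex of the two partners; the geometries were optimised in that medium too. The bond orders are of Wiberg's kind, in the IAO basis. For S7-C4 and C4-Br9, at 1% of the stretch of the path in which the bonds change the electronic energy at B3LYP-D3(BJ)/ma-def2-SVP (with p functions on hydrogen) in a conductor-like polarizable continuum model of acetonitrile is 2.5 kcal/mol above the complex of the two partners, with S7-C4 at 3.14 Å (bond order 0.03), C4-Br9 at 2.09 Å (0.85).

Where does the transition state lie? The transition state comes at 47% of the stretch of the path in which the bonds change. The blind forecast that the transition state would be late does not hold: judged by how far the bond changes have come at the transition state, 46% on average (under 40% early, over 60% late), the transition state is central; the per cent of the stretch says where it lies on the way, which is another measure.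

How high does the path climb? The calculation gives a barrier of 17.4 kcal/mol in electronic energy above the complex of the two partners at ωB97M-V/def2-TZVP//B3LYP-D3(BJ)/ma-def2-SVP (with p functions on hydrogen) in a conductor-like polarizable continuum model of acetonitrile. The energy profile along this path has a barrier of 9.5 kcal/mol in electronic energy above the complex of the two partners at B3LYP-D3(BJ)/ma-def2-SVP (with p functions on hydrogen) in a conductor-like polarizable continuum model of acetonitrile. The blind forecast of 18.0 kcal/mol for the barrier in electronic energy above the complex of the two partners at B3LYP-D3(BJ)/ma-def2-SVP (with p functions on hydrogen) in a conductor-like polarizable continuum model of acetonitrile came out 8.5 kcal/mol too high.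

Do the two bonds change together or one after the other? At the transition state, C4-Br9 is further along than S7-C4. C4-Br9 is half changed at 39% of the stretch of the path in which the bonds change, and S7-C4 is half changed at 63% of that stretch. As for the sequence along the path, the blind forecast that C4-Br9 would change before S7-C4 along the path has the numbers leaning in its favour: they put C4-Br9 ahead, though not by enough on every measure for a firm call.

How many stages does the path have? The forecast that the path would run in one stage holds: the path runs in one stage.

Then, for S7-C4 and C4-Br9, at 99% of the stretch of the path in which the bonds change the electronic energy at B3LYP-D3(BJ)/ma-def2-SVP (with p functions on hydrogen) in a conductor-like polarizable continuum model of acetonitrile is 2.2 kcal/mol below the complex of the two partners, with S7-C4 at 2.00 Å (bond order 0.84), C4-Br9 at 3.17 Å (0.03). At 99% of that stretch the path is not yet at its end: the energy there lies 8.3 kcal/mol above the minimum at the product end of the path. The step has a reaction energy of -10.5 kcal/mol in electronic energy between the minima at the two ends of the path at B3LYP-D3(BJ)/ma-def2-SVP (with p functions on hydrogen) in a conductor-like polarizable continuum model of acetonitrile.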